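How close can a forecast from the structures alone come to the barrier and the transition state of this step?

Let us begin with what the forecaster could see: the structures, the bonds that change, the level and the medium. It could see no number of the calculation. The step as drawn is `O=[S@:2]1[CH2:9][CH:7]=[CH:8][C@@H:4](c2ccc(Br)cc2)[O:1]1>>O=[S:2]=[O:1].Brc1ccc(/[CH:4]=[CH:8]/[CH:7]=[CH2:9])cc1`. As drawn, from left to right, this step is a retro-hetero-Diels-Alder loss of sulfur dioxide from a sultine to a diene.

Read the left side first. S2, C9, C7, C8, C4 and O1 close a ring of six atoms, with a further oxygen on S2 and a bromophenyl ring on C4. C7-C8 is the double bond of that ring. Going to the right, C9-S2 and C4-O1 break. C7-C8 drops to a single bond, C9-C7 and C8-C4 rise to double bonds, and O1-S2 rises to a double bond. Sulfur dioxide leaves, and an aryl diene stays behind.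

Now the reasoning from those drawings. The forecaster reasoned that the aryl ring would stabilise C4 as C4-O1 stretched, and that this bond should be long at the transition state. The C9-S2 bond was expected to be intrinsically longer and weaker, and it should be the longer of the two in absolute terms. The saddle point was expected to sit roughly midway between the closed ring and the separated fragments. The forecaster argued that weak ring bonds would be traded for a stable conjugated aryl diene, and that the aryl conjugation would lower the barrier further.

Turn to the calculation. Its reactant has C9-S2 at 1.85 Å at the reactant end of the path and C4-O1 at 1.45 Å. Its saddle point has a single imaginary frequency of 335i cm-1, and the path has a single stage. At the sulfur end, the optimised structure has C9-S2 at 2.17 Å at the transition state. The forecast of 2.35 Å for C9-S2 came out 0.18 Å too long. At the oxygen end, the same structure has C4-O1 at 1.97 Å. The forecast of 2.15 Å for C4-O1 came out 0.18 Å too long.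

Next come the electrons. The charges are IAO charges and the bond orders are of Wiberg's kind, in the IAO basis, at B3LYP-D3(BJ)/def2-SVP. The saddle point shows a C9-S2 bond order of 0.48 at the transition state and a C4-O1 bond order of 0.40. Along the carbon chain stand a C9-C7 bond order of 1.30, a C8-C4 bond order of 1.31 and a C7-C8 bond order of 1.54. Between the ring oxygen and sulfur there is an O1-S2 bond order of 1.06. That oxygen carries a charge of -0.57 e on O1 at the reactant end of the path and then a charge of -0.70 e on O1 at the transition state. C9-S2 has made 45% of its change in bond order, and C4-O1 has made 57% of its change in bond order. The two breaking bonds have made 51% of their change in bond order on average. The blind forecast that the transition state would be central holds: this is a central transition state.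

Last comes the energy of the climb. Unless something else is named, an energy here is an electronic energy at ωB97X-D/def2-TZVP on geometries from B3LYP-D3(BJ)/def2-SVP in the gas phase, and a barrier is counted from the reactant at its lowest located minimum. The overall step comes with a 2.1 kcal/mol reaction energy in electronic energy between the separate, relaxed molecules of the two sides at ωB97X-D/def2-TZVP//B3LYP-D3(BJ)/def2-SVP in the gas phase. The calculation gives a barrier in electronic energy above the reactant at its lowest located minimum at ωB97X-D/def2-TZVP//B3LYP-D3(BJ)/def2-SVP in the gas phase that comes to 18.4 kcal/mol. The blind forecast of 17.0 kcal/mol for the barrier in electronic energy above the reactant at its lowest located minimum at ωB97X-D/def2-TZVP//B3LYP-D3(BJ)/def2-SVP in the gas phase came out 1.4 kcal/mol too low, which counts as a hit.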